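`N#C[C:6](=[CH2:1])[CH-:5][N+:9]#[C:4]c1ccc(Cl)cc1`

How far has the new bond C4-C1 come at the transition state of this ring closure, and how high is the climb to reach it?

The step as drawn is `N#C[C:6](=[CH2:1])[CH-:5][N+:9]#[C:4]c1ccc(Cl)cc1>>N#C[C:6]1=[CH:5][N:9]=[C:4](c2ccc(Cl)cc2)[CH2:1]1`. The step drawn here, read from left to right, is a 1,5-electrocyclisation of a C-vinyl nitrile ylide.

The structures give the bond changes. C1 is the methylene end of a double bond to C6, and C6 carries the cyano group. C6 is also joined to C5, the carbon with the negative formal charge, and C5 is bound to the positive nitrogen N9. N9 is triple-bonded to C4, which carries the chlorophenyl ring. One bond forms, C4-C1, and it closes a five-membered ring of C1, C6, C5, N9 and C4. No bond breaks outright. As drawn, C6-C1 drops to a single bond, C5-C6 rises to a double bond, and C4-N9 goes from a triple to a double bond.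

Do the two atoms that must join change in charge on the way to the transition state? Here, by bond order is meant the Wiberg bond order in the IAO basis, by charge the IAO charge, at B3LYP-D3(BJ)/def2-SVP. The calculation places a charge of -0.03 e on C4 at the reactant end of the path and a charge of 0.05 e on C4 at the transition state. The other end of the new bond carries a charge of -0.28 e on C1 at the reactant end of the path and a charge of -0.31 e on C1 at the transition state.

How long is the forming bond at the saddle point, and how far has it come? The optimised structure, with a single imaginary frequency of 373i cm-1, has a C4-C1 distance of 2.46 Å at the transition state and a bond order of 0.32 for C4-C1. C4-C1 has made 24% of its change in bond order. Around the ring, the structure shows a bond order of 1.50 for C6-C1, a bond order of 1.27 for C5-C6 and a bond order of 1.86 for C4-N9. The ring bond drawn single on both sides has a bond order of 1.42 for C5-N9. In the product, the new ring bond has a C4-C1 distance of 1.51 Å at the product end of the path. This is an early transition state.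

Does the closure pause anywhere on the way? The path runs in one stage.

How high is the climb, and where does the step end? Unless the sentence names something else, read every energy as electronic energy at ωB97M-V/def2-TZVP on geometries from B3LYP-D3(BJ)/def2-SVP in the gas phase and every barrier as measured from the minimum at the reactant end of the path. The ring closure has a barrier that comes to 8.6 kcal/mol in electronic energy above the minimum at the reactant end of the path at ωB97M-V/def2-TZVP//B3LYP-D3(BJ)/def2-SVP in the gas phase. It ends with a reaction energy of -53.3 kcal/mol in electronic energy between the minima at the two ends of the path at ωB97M-V/def2-TZVP//B3LYP-D3(BJ)/def2-SVP in the gas phase.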